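`C[n:3]1[n:5][n:9][c:7](-c2ccc(OC(F)(F)F)o2)[n:1]1`

The bonds to look for are C7-N9 and N3-N5, in this drawing: `C[n:3]1[n:5][n:9][c:7](-c2ccc(OC(F)(F)F)o2)[n:1]1>>C[N-:3][N+:1]#[C:7]c1ccc(OC(F)(F)F)o1.[N:5]#[N:9]`. As drawn, from left to right, this step is a loss of dinitrogen from a 2-substituted tetrazole to a nitrile imine. The reactant, `C[n:3]1[n:5][n:9][c:7](-c2ccc(OC(F)(F)F)o2)[n:1]1`, is a five-membered ring of four nitrogens and one carbon, with no formal charge on any ring atom. Two of the ring bonds break in this step, C7-N9 and N3-N5, and no pair of atoms that stood unbonded in the reactant is joined on the product side. N3, at one end of a breaking bond, carries a methyl group. C7, at one end of the other, carries a furan ring, attached through a furan carbon next to the furan oxygen. The furan carbon on the other side of that oxygen bears a trifluoromethoxy group. On the product side stand two molecules. One is dinitrogen, `[N:5]#[N:9]`, made of N5 and N9, with N5-N9 drawn as a triple bond. The other is an open chain, `C[N-:3][N+:1]#[C:7]c1ccc(OC(F)(F)F)o1`, in which the ring is gone. In that chain C7-N1 is drawn as a triple bond, N1 has a formal positive charge and N3 has a formal negative charge. The two formal charges cancel, and the chain as a whole is neutral. The class is one in which one molecule becomes two; energies, geometries and harmonic frequencies alike come from B3LYP-D3(BJ)/def2-SVP, gas phase; each reaction energy is the difference between the separate, relaxed molecules of the two sides: what the product side has, less what the reactant side has; free energies are for ideal gases at 298.15 K, each species at 1 atm. The electronic reaction energy of this step, 24.1 kcal/mol, becomes 7.0 kcal/mol in free energy: the correction amounts to -17.1 kcal/mol. The entropy term alone comes to -13.7 kcal/mol: two molecules move and turn freely where one did, and what was vibration is now free motion; beside the entropy term stands -3.4 kcal/mol of zero-point energy and thermal enthalpy. Taking every class together, over 8,144 computed steps in which one molecule becomes two, none larger than 24 non-hydrogen atoms, -15.1 kcal/mol is the median correction, and from -17.1 kcal/mol to -13.3 kcal/mol lie four in five; so a step of no known class is estimated by its electronic reaction energy less 15.1 kcal/mol, with 2.0 kcal/mol as the margin. That margin comes from the steps counted, most of which lose a small molecule, and does not hold for every class: many steps that split a molecule take off about 18 kcal/mol. Within the class, over 274 counted steps, the correction has its median at -16.5 kcal/mol; -17.2 kcal/mol to -15.7 kcal/mol holds four of five; this step's own correction lies inside that range. The finer rule puts the reaction energy in free energy of a further step of the class at its electronic reaction energy less 16.5 kcal/mol, margin 0.8 kcal/mol, that range's farthest reach from its median; the two margins come from how far the corrections scatter; the error of the level itself is in neither. The coarser rule, worked on this step, gives 9.0 kcal/mol where the calculation has 7.0 kcal/mol: 2.0 kcal/mol apart, inside the coarser rule's margin of 2.0 kcal/mol. By the class's rule the estimate is 24.1 kcal/mol less 16.5 kcal/mol, or 7.6 kcal/mol: a gap of 0.6 kcal/mol to the computed 7.0 kcal/mol, inside that rule's margin of 0.8 kcal/mol; here the class's rule comes nearer.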